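Which groups sit on or next to the reacting atoms? The step is drawn as `COC(=O)[C:9]1=[C:5](C2CC2)[CH2:6][C:4](=O)[O:3][CH2:2]1>>COC(=O)[C:9]([C:5](C1CC1)=[CH2:6])=[CH2:2].O=[C:4]=[O:3]`.

As drawn, from left to right, this step is a retro-hetero-Diels-Alder loss of carbon dioxide from a 3,6-dihydro-2-pyranone to a diene.

What does the reactant carry? Its six-membered ring runs C9, C5, C6, C4, O3, C2, with a double bond between C9 and C5. C9 bears a methyl ester group and C5 bears a cyclopropyl group. C6 and C2 are methylene carbons. C4 is a carbonyl carbon, joined to C6 and to the ring oxygen O3, and it holds a second oxygen outside the ring.

Which bonds break? C6-C4 breaks and C2-O3 breaks.

What becomes of the atoms on either side of these breaks? C4 and O3 leave in carbon dioxide, where O3-C4 rises to a double bond. C6-C5 rises to a double bond, C9-C2 rises to a double bond, and C5-C9 drops to a single bond. The open chain runs C6, C5, C9, C2, with a methylene end at C6 and another at C2.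

The geometries are those optimised in the gas phase, and a solvent model enters by single-point energies on them; the level is B3LYP-D3(BJ)/def2-SVP throughout, and the kind of energy is electronic; as its zero a barrier has the reactant at its lowest located minimum.

For this step the calculation gives a barrier of 37.9 kcal/mol in the gas phase and of 36.2 kcal/mol in a conductor-like polarizable continuum model of acetonitrile: a change of -1.7 kcal/mol.

Taking the 493 counted steps of the class together, this change of medium moves the barrier by -2.4 kcal/mol in the median; -4.2 kcal/mol to -0.8 kcal/mol covers eight of ten steps; this step, itself counted, lies within that span.

When a further step of the class is taken up, the barrier in the gas phase less 2.4 kcal/mol serves as the estimate of the one in the conductor-like model of acetonitrile, in most cases within 1.8 kcal/mol, the farthest that the span runs from its median; what the margin covers is the shift's spread among the counted steps, not a model's error; at 1.8 kcal/mol the margin is over half of the median's 2.4 kcal/mol: the rule says which way the barrier shifts rather than how far.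

This step's barrier by the rule is 37.9 kcal/mol less 2.4 kcal/mol, which is 35.5 kcal/mol; the barrier computed in the conductor-like model of acetonitrile is 36.2 kcal/mol, a distance of 0.7 kcal/mol, inside the margin; with nothing taken off the gap would be 1.7 kcal/mol.

How often such an estimate holds was counted on some computed cases of the class; for further cases it may hold less often.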